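A: Take this step: `C[c:8]1[n:1][c:6](C)[c:4](C)[o:5]1>>C[C:8]1=[N:1][C:6]1(C)[C:4](C)=[O:5]`. The forecaster thought of a ring contraction at first sight.

B: Before the reasoning, what can anyone read off the drawing?

A: The reactant is a five-membered ring carrying three methyl groups. C8 is bonded to O5 and N1, and C4 is bonded to O5 and C6. The product has a three-membered ring, and a methyl ketone side chain hangs on one of its carbons. C8-O5 breaks and C8-C6 forms. C4-C6 drops to a single bond and C4-O5 rises to a double bond. The methyl groups stay where they are.

B: How did the forecaster picture the move itself?

A: It pictured C8 migrating from O5 to C6. It expected C8 to be partly bonded to both atoms at the transition state.

B: And what did it make of the energy?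

A: The forecaster reasoned that the stabilised reactant ring would lose its delocalisation. It argued that the new three-membered ring should be costly to build as well. The forecaster judged that the methyl groups could give only weak help against those two costs. It concluded that the step should be strongly uphill and that the barrier should carry both costs.

B: What would an uphill step like that mean for the transition state?

A: The forecaster reasoned that the transition state should resemble the product. It expected a late transition state. By that point C8-O5 should be largely broken and stretched well past a normal bond. C8-C6 should be substantially formed, and it should be the shorter of the two partial bonds while still longer than a normal single bond.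

B: Now the calculation. Begin with the bond that goes.

A: The optimised reactant has a C8-O5 distance of 1.36 Å at the reactant end of the path. The saddle point has a C8-O5 distance of 2.26 Å at the transition state. The forecast of 2.10 Å for C8-O5 was 0.16 Å too short.

B: And the bond that comes?

A: The three-membered ring of the product carries a C8-C6 distance of 1.47 Å at the product end of the path. For the saddle point, the calculation has a C8-C6 distance of 2.00 Å at the transition state. The forecast of 1.92 Å for C8-C6 was 0.08 Å too short, which counts as a hit.

B: Those are distances. How far has the bonding itself come?

A: One definition goes first: charges are IAO charges and bond orders are Wiberg bond orders in the IAO basis, at B3LYP-D3(BJ)/def2-SVP. The saddle point carries a bond order of 0.32 for C8-C6 at the transition state and a bond order of 0.17 for C8-O5.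

B: What about the three bonds around them, those that only change in order?

A: At the same geometry the calculation has a bond order of 1.36 for C4-C6, a bond order of 0.81 for C6-N1 and a bond order of 1.47 for C4-O5.

B: Put the two main bonds on a scale from one end of the path to the other.

A: C8-C6 stands at 33% of its change in bond order, and C8-O5 stands at 86% of its change in bond order. On average the two forming and breaking bonds stand at 60% of their change in bond order. The same geometry has a synchronicity of 0.56 at the transition state. The blind forecast that the transition state would be late does not hold: this is a central transition state. C8-O5 is further along than C8-C6 at the transition state, and the path has a single stage.

B: Where does the charge go on the three atoms at the heart of the shift?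

A: Start with the oxygen. O5 has a charge of -0.27 e on O5 at the reactant end of the path, and then a charge of -0.55 e on O5 at the transition state. The carbon that moves has a charge of 0.31 e on C8 at the reactant end of the path, and then a charge of 0.34 e on C8 at the transition state. Its new partner has a charge of 0.05 e on C6 at the reactant end of the path, and then a charge of -0.06 e on C6 at the transition state.

B: That leaves the energy. How are the heights counted?

A: The convention is this: barriers are counted from the minimum at the reactant end of the path; unless something else is named they are given in electronic energy, in the gas phase, at M06-2X/def2-TZVP//B3LYP-D3(BJ)/def2-SVP. Between the two structures the calculation has a reaction energy of 40.2 kcal/mol in electronic energy between the minima at the two ends of the path at M06-2X/def2-TZVP//B3LYP-D3(BJ)/def2-SVP in the gas phase.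

B: And the climb to the saddle point, at each of the three levels?

A: On the geometries optimised at B3LYP-D3(BJ)/def2-SVP, the saddle point's and those of the minima on both sides, the barrier in electronic energy above the minimum at the reactant end of the path in the gas phase comes to 83.0 kcal/mol at B3LYP-D3(BJ)/def2-SVP, 82.6 kcal/mol at ωB97M-V/def2-TZVP and 84.1 kcal/mol at M06-2X/def2-TZVP. The blind forecast of 63.0 kcal/mol for the barrier in electronic energy above the minimum at the reactant end of the path at M06-2X/def2-TZVP//B3LYP-D3(BJ)/def2-SVP in the gas phase was 21.1 kcal/mol too low.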